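Start with what the drawing itself can vouch for. The methyl member is drawn as `C/[CH:3]=[CH:9]/C.O=[N+]([O-])c1ccc([C:4](=[O:7])[O:1][OH:5])cc1>>C[C@@H:3]1[C@@H:9](C)[O:5]1.O=[N+]([O-])c1ccc([C:4]([OH:7])=[O:1])cc1`, and the bromo member as `C/[CH:3]=[CH:9]/Br.O=[N+]([O-])c1ccc([C:4](=[O:7])[O:1][OH:5])cc1>>C[C@H:3]1[C@H:9](Br)[O:5]1.O=[N+]([O-])c1ccc([C:4]([OH:7])=[O:1])cc1`. Both members share the peracid and the methyl group on C3. The one change stands on C9, an atom of the double bond that gains a bond to O5: a methyl group in one member, a bromine atom in the other. The drawing also settles which bonds change: C3-O5, C9-O5 and H5-O7 form, while O5-O1 and O5-H5 break.

What would that change be expected to do? The forecaster reasoned that the alkene would act as the nucleophile toward the peracid. A methyl group on C9 should raise the energy of the alkene pi orbital and make the double bond more nucleophilic. A bromine atom there should pull density out of the double bond, and its lone-pair donation would compensate only in part. The forecaster expected the methyl member to have the lower barrier, and it guessed a figure for the gap.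

What follows is electronic energy at ωB97M-V/def2-TZVP on geometries from B3LYP-D3(BJ)/def2-SVP in the gas phase, with each barrier counted from the separated molecules, wherever nothing else is named. The blind forecast that the methyl member would have the lower barrier holds: the barrier in electronic energy above the separated molecules at ωB97M-V/def2-TZVP//B3LYP-D3(BJ)/def2-SVP in the gas phase for the methyl member, 18.0 kcal/mol, is lower than that for the bromo member, 23.6 kcal/mol. The size of the gap: the blind forecast of 4.0 kcal/mol for the gap by which the methyl member would lie below the other, both barriers taken in electronic energy above the separated molecules at ωB97M-V/def2-TZVP//B3LYP-D3(BJ)/def2-SVP in the gas phase, came out 1.6 kcal/mol too small, which counts as a hit. For the swap on C9, the barrier in electronic energy above the separated molecules at ωB97M-V/def2-TZVP//B3LYP-D3(BJ)/def2-SVP in the gas phase of the bromo member lies 5.6 kcal/mol above that of the methyl member.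

An energy gap says nothing about the structures behind it, and those have to be checked bond by bond. How long is C9-O5 in each member? C9-O5 at the transition state of the methyl member, 2.15 Å, is shorter than that bond at the transition state of the bromo member, 2.22 Å. And C3-O5, at the carbon that kept its group? C3-O5 at the transition state of the bromo member, 1.97 Å, is shorter than that bond at the transition state of the methyl member, 2.12 Å. Are the two forming carbon-oxygen bonds of equal length within a member? C3-O5 at the transition state of the methyl member, 2.12 Å, and C9-O5, 2.15 Å, are about the same. C3-O5 at the transition state of the bromo member, 1.97 Å, is shorter than C9-O5, 2.22 Å.

A length is one thing to check; how far a bond has changed is another. The bond orders are of Wiberg's kind, in the IAO basis, at B3LYP-D3(BJ)/def2-SVP. How far has C3-O5 come? The share of its change in bond order that C3-O5 has made at the transition state of the methyl member, 29%, is smaller than that at the transition state of the bromo member, 38%. Does the methyl member keep its two carbon-oxygen bonds level? At the transition state of the methyl member, C3-O5 and C9-O5 are about equally far along. Where do the transition states stand on the path? The transition state is early in both members. And the bonds around O5 and H5 on the peracid side? The two members are about the same in the O5-H5 distance, the O5-O1 distance, the share of its change in bond order that C9-O5 has made, the share of its change in bond order that H5-O7 has made, the share of its change in bond order that O5-H5 has made and the share of its change in bond order that O5-O1 has made, all at the transition state. Within each member, which of the two breaking bonds has moved further? At the transition state of the methyl member, O5-O1 is further along than O5-H5, and O5-O1 is further along than O5-H5 at the transition state of the bromo member.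

Where does the step end? The reaction energy in electronic energy between the separate, relaxed molecules of the two sides at ωB97M-V/def2-TZVP//B3LYP-D3(BJ)/def2-SVP in the gas phase for the methyl member, -53.7 kcal/mol, and that for the bromo member, -52.7 kcal/mol, are about the same. How far does the gap hang on the method? The barrier in electronic energy above the separated molecules at B3LYP-D3(BJ)/def2-SVP in the gas phase for the bromo member, 12.2 kcal/mol, is higher than that for the methyl member, 7.6 kcal/mol.

Does the barrier go along with the C3-O5 distance at the transition state in this pair? In this pair the lower barrier in electronic energy above the separated molecules at ωB97M-V/def2-TZVP//B3LYP-D3(BJ)/def2-SVP in the gas phase goes with the longer C3-O5 distance at the transition state.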